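`O=[C:4]1[CH:7]=[C:9](c2ccccc2)[C@@H:8]1Oc1ccccc1`

A: C8 carries a phenoxy group and one hydrogen, its ring neighbour C9 carries a phenyl group, and C4 is a carbonyl carbon with C7 as its other ring neighbour.

B: And the step as drawn?

A: It runs `O=[C:4]1[CH:7]=[C:9](c2ccccc2)[C@@H:8]1Oc1ccccc1>>O=[C:4]=[CH:7]/[C:9](c1ccccc1)=[CH:8]\Oc1ccccc1`. As drawn, from left to right, this step is an electrocyclic ring opening of a cyclobutenone to a vinylketene.

B: Which bonds does that touch?

A: C4-C8 breaks. C4-C7 rises to a double bond, C9-C8 rises to a double bond, and C7-C9 drops to a single bond.

B: What would one expect for the barrier from those groups?

A: The forecaster reasoned that the phenoxy group on C8 should act as a good donor toward the breaking bond. It argued that the phenyl on C9 should support the emerging diene-like system. The forecaster thought that the carbonyl at C4 would make C4-C8 weak and polarizable. It concluded that the barrier should lie under that of a parent cyclobutenone.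

B: And the place of the transition state?

A: The forecaster reasoned that C4-C8 would stretch substantially before the pi system reorganised. It assumed a mildly exothermic step. The forecaster concluded that the transition state should sit midway along the path.

B: One stage or several?

A: The forecaster pictured one sigma bond breaking in concert with the rotation, and it concluded that the path would run in a single stage through one transition state.

B: Now to the calculation. On what footing?

A: The level is B3LYP-D3(BJ)/def2-SVP in the gas phase and the energies are given in electronic energy, unless something else is named; a barrier is counted from the minimum at the reactant end of the path. The bond orders are of Wiberg's kind, in the IAO basis.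

B: Where does C4-C8 stand near the start of the stretch?

A: Look at C4-C8: 4% into the stretch of the path in which the bonds change, the electronic energy at B3LYP-D3(BJ)/def2-SVP in the gas phase stands at 14.7 kcal/mol above the minimum at the reactant end of the path; C4-C8 is 1.69 Å long (bond order 0.83).

B: Where does the transition state lie?

A: The transition state comes at 56% of the stretch of the path in which the bonds change.

B: And C4-C8 on that stretch?

A: C4-C8 reaches half of its change at 49% of that stretch. On position, the blind forecast that the transition state would be central holds: judged by how far the bond changes have come, the transition state is central.

B: How do the bonds run along the path?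

A: The forecast that the path would run in one stage holds: along the path the bonds change in one stage.

B: How high is the barrier?

A: The calculation finds a barrier of 32.5 kcal/mol in electronic energy above the minimum at the reactant end of the path at B3LYP-D3(BJ)/def2-SVP in the gas phase. Beside it stands a barrier of 35.5 kcal/mol in electronic energy above the minimum at the reactant end of the path at ωB97M-V/def2-TZVP//B3LYP-D3(BJ)/def2-SVP in the gas phase. The blind forecast of 24.0 kcal/mol for the barrier in electronic energy above the minimum at the reactant end of the path at B3LYP-D3(BJ)/def2-SVP in the gas phase lies 8.5 kcal/mol under the calculated value.

B: And C4-C8 past the transition state?

A: Take C4-C8 again: 94% into the stretch of the path in which the bonds change, the electronic energy at B3LYP-D3(BJ)/def2-SVP in the gas phase stands at 22.9 kcal/mol above the minimum at the reactant end of the path; C4-C8 is 2.48 Å long (bond order 0.12). At 94% of that stretch the path is not yet at its end: the energy there lies 25.2 kcal/mol above the minimum at the product end of the path. The step has a -2.3 kcal/mol reaction energy in electronic energy between the minima at the two ends of the path at B3LYP-D3(BJ)/def2-SVP in the gas phase.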